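The bonds to be made and broken can be read from the labels in `C[Si](C)(C)C[n:8]1[n:3][n:4][c:6](C)[n:9]1>>C[Si](C)(C)C[N-:8][N+:9]#[C:6]C.[N:4]#[N:3]`. As drawn, from left to right, this step is a loss of dinitrogen from a 2,5-disubstituted tetrazole to a nitrile imine. C6-N4 breaks and N8-N3 breaks, and those two ring bonds are all that is cut. The atoms of the step are N8, N3, N4, C6 and N9, and no pair of them that stands apart in the reactant ends up joined. The reactant `C[c:6]1[n:4][n:3][n:8](C[Si](C)(C)C)[n:9]1` is a ring of five atoms, four nitrogens and one carbon, with two substituents. N8 carries a trimethylsilylmethyl group: a methylene carbon tied to N8 on one side and to a silicon with three methyl groups on the other. C6 carries a plain methyl group. N3 and N4 carry no substituent, and they stand next to each other in the ring, between N8 and C6. N9 also carries no substituent; it stands between C6 and N8, and it stays attached to both of them through the step. Going round the ring from N8, one meets N3, N4, C6, N9 and then N8 again. Cutting C6-N4 and N8-N3 divides the ring into two fragments. The fragment of N3 and N4 leaves as dinitrogen `[N:4]#[N:3]`, with a triple bond between N3 and N4. The other fragment is the nitrile imine `C[C:6]#[N+:9][N-:8]C[Si](C)(C)C`: C6 keeps its methyl group and has a triple bond to N9, N9 bears a formal positive charge, and N8 keeps the trimethylsilylmethyl group and bears a formal negative charge. Both barriers are electronic energies in the gas phase, counted from the reactant at its lowest located minimum, on geometries from B3LYP-D3(BJ)/def2-SVP. The barrier of this step: 51.1 kcal/mol at M06-2X/def2-TZVP; 52.2 kcal/mol at ωB97M-V/def2-TZVP; the move, +1.1 kcal/mol. Its class, 171 steps computed alike, has a median of +1.3 kcal/mol for that change, with eight of ten from +0.7 kcal/mol to +1.8 kcal/mol: this step lies inside that span. For a next step of this class computed alike: add the class's median to the barrier at M06-2X/def2-TZVP and allow for 0.6 kcal/mol: in eight of ten or more of these steps the sum lay that near the barrier at ωB97M-V/def2-TZVP. For this step too the sum came within the allowance: 52.4 kcal/mol, 0.2 kcal/mol from its barrier at ωB97M-V/def2-TZVP; with nothing added the two barriers lie 1.1 kcal/mol apart; this step is itself among the 171 steps counted.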